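`COc1cc(C(C)C)c([C:8](CSc2nnc(N)[nH]2)=[O:7])cc1C.[MnH:3]<-1<-2(<-[C-]#[O+])(<-[P:1](C)(C)CC[NH:5]1CC[P:4]2(C)C)<-[C-]#[O+]>>COc1cc(C(C)C)c([C@@H:8](CSc2nnc(N)[nH]2)[O-:7])cc1C.[Mn+:3]<-1<-2(<-[NH:5](CC[P:1]1(C)C)CC[P:4]2(C)C)(<-[C-]#[O+])<-[C-]#[O+]`. By the drawing, C8-H3 forms, and Mn3-H3 breaks. The change drawn is a hydride transfer from manganese to a carbonyl carbon, which gives an ion pair. I want the metal first. What sits on Mn3? At the start Mn3 bears two carbon monoxide ligands and an amine pincer with two dimethylphosphino arms. H3 sits on Mn3 as a hydride, and H5 sits on the amine nitrogen N5. Now the other partner. It is an aryl ketone. Its carbon C8 holds O7 by a double bond, and it also carries the aryl ring and a methylene that ends in a sulfur-linked ring. The aryl ring bears a methoxy, a methyl and an isopropyl group. I note my tools next. Both geometries and energies stem from a neural network potential named OrbMol v2. The complex was treated as a singlet at all three points. This is one step of the cycle, from a complex taken as already formed. At the start the two drawn molecules lie together as a single complex.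

The forecaster saw the drawing, the kind of step, the method and a note on the starting form, and no number. The forecaster judged the metal electron-rich, fed by the hydride, the methyl-bearing phosphine arms and the amine, and it reasoned that the carbon monoxide ligands withdrew density while leaving H3 labile and fairly hydridic. It expected the small methyl groups to leave the approach open at little steric cost. On the ketone, it reasoned that the isopropyl group twisted the ring out of conjugation, which weakened the methoxy donation and made C8 somewhat more electrophilic, and it counted the electron-withdrawing methylene as further help. It judged charge separation the main penalty, as a neutral pair became a cationic metal fragment and an alkoxide, and it expected a hydrogen bond from H5 to O7 to offset most of that. It allowed only a little help from the acidic proton or the amino group on the far ring, and it reasoned that the pincer donors partly made up for the site left vacant on Mn3. Because it expected an unsolvated but tightly bound ion pair lying uphill, it placed the saddle point moderately late, with C8-H3 well formed but still long and Mn3-H3 stretched. It settled on a moderate barrier from the pre-associated minimum.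

Now the calculation. How far has the hydride travelled? C8-H3 is 1.68 Å in the transition state. The guess for C8-H3 at the saddle point, 1.50 Å, came out 0.18 Å too short. Mn3-H3 reads 1.71 Å at the transition state. The guess for Mn3-H3 in the transition state, 1.78 Å, was 0.07 Å too long. What about the proton on N5? N5-H5 is 1.03 Å at the saddle, and O7···H5 is 1.83 Å at the saddle. O7-C8 is 1.24 Å at the transition state. I check the pincer as well. Mn3-N5 measures 2.15 Å at the transition state. Mn3-P1 measures 2.25 Å at the transition state, and Mn3-P4 is 2.27 Å at the saddle. Bond lengths at the start and the end are left out, as too few were checked. What holds the final form together? At the end H5 is still on N5 and holds O7, and the two ions lie together as a pair. At the end H3 still bridges to Mn3, a contact that is not drawn.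

How much does the climb cost? I need the energies. OrbMol v2 was fitted to ωB97M-V/def2-TZVPD, and a small network taught at that level on similar steps corrected its electronic energies. I set my scale first. Gas-phase electronic energy is meant, counted from the starting form. From that zero I find a 7.3 kcal/mol barrier. Only one starting conformer and arrangement of the partners was followed. The guess of 13.0 kcal/mol for the barrier turned out 5.7 kcal/mol too high. The end minus the start is 0.2 kcal/mol, too little to call one the lower. The electronic energies hold no zero-point energy, while a hydrogen moves in this step.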